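In `O=C1CC[N+:8](=[CH2:4])[N-:7]1.FC[C:1]#[CH:9]>>O=C1CC[N:8]2[CH2:4][CH:9]=[C:1](CF)[N:7]12` you have two bonds to make, C4-C9 and N7-C1. Nothing is drawn as breaking outright. C4-N8 drops to a single bond, and C9-C1 is triple on the left and double on the right.

Now read the partners one at a time. The molecule on the left holds a five-membered ring with a carbonyl group in it. Inside that ring, N7 and N8 are neighbours. N8 carries the formal plus charge and is double-bonded to the methylene carbon C4, while N7 carries the formal minus charge and is joined to the carbonyl carbon. The molecule on the right is an alkyne with two different ends: C9 carries a hydrogen, and C1 carries the fluoromethyl group.

Put the two together in your head. C4 is joined to C9, N7 is joined to C1, and a new ring closes through N8, C4, C9, C1 and N7. The formal charges on N7 and N8 are gone on the right. C9 keeps its hydrogen, and the fluoromethyl group stays on C1, which ends up as a ring carbon double-bonded to C9. The carbonyl group stands unchanged in the drawing. The product as drawn holds two five-membered rings.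

As drawn, from left to right, this step is a 1,3-dipolar cycloaddition of an azomethine imine to an alkyne.

Now for the calculation, and you need two yardsticks for it. Unless something else is named, an energy here is an electronic energy at B3LYP-D3(BJ)/def2-SVP in the gas phase and a barrier is counted from the complex of the two partners. Also, by bond order is meant the Wiberg bond order in the IAO basis, by charge the IAO charge.

Where does the transition state lie? The transition state comes at 34% of the stretch of the path in which the bonds change. And how high is the climb to it? The calculation gives a barrier of 10.6 kcal/mol at B3LYP-D3(BJ)/def2-SVP in the gas phase, in electronic energy, above the complex of the two partners. Beside that figure stands a barrier of 13.7 kcal/mol at ωB97M-V/def2-TZVP//B3LYP-D3(BJ)/def2-SVP in the gas phase, in electronic energy, above the complex of the two partners.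

At that saddle point, which of the two new bonds has come further? C4-C9 is further along than N7-C1 at the transition state. How far along is the transition state by bond order? The two forming bonds have made 28% of their change in bond order at the transition state, on average: by that measure (under 40% early, over 60% late) it is early; where it lies on the way, in per cent of the stretch, is another measure.

Do the two new bonds change together, or one after the other? Along the path N7-C1 lags behind C4-C9.

Keep your eye now on C4 and C9, and on N7 and C1. The point at 51% of the stretch of the path in which the bonds change has an electronic energy at B3LYP-D3(BJ)/def2-SVP in the gas phase of 4.6 kcal/mol above the complex of the two partners, with 1.84 Å for C4-C9 (bond order 0.69), 2.22 Å for N7-C1 (0.41).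

Carry on along the path with C4-C9 and N7-C1 in view. The point at 98% of that stretch has an energy of -38.0 kcal/mol, with 1.53 Å for C4-C9 (bond order 1.00), 1.52 Å for N7-C1 (0.97). The path goes on beyond the point at 98% of that stretch: the energy there is still 17.3 kcal/mol above the minimum at the product end of the path. The step comes out with a reaction energy of -55.3 kcal/mol at B3LYP-D3(BJ)/def2-SVP in the gas phase, in electronic energy, between the minima at the two ends of the path.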